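How far along its path does the saddle point of this azide and alkene step lie, and does the step go with its class?

Let us begin with the ring of atoms in which the bonds change, and read it off the reaction as drawn: `N#CC[N:1]=[N+:3]=[N-:8].CNC(=O)[CH:2]=[CH2:4]>>CNC(=O)[C@@H:2]1[N:8]=[N:3][N:1](CC#N)[CH2:4]1`. At the saddle point the reacting atoms N1, N3, N8, C2 and C4 form a ring of five atoms. The step drawn here, read from left to right, is a 1,3-dipolar cycloaddition of an azide to an alkene.

Now take the molecules one at a time. The azide, `N#CC[N:1]=[N+:3]=[N-:8]`, is a chain of three nitrogens: N1 at the inner end, N3 in the middle with the formal positive charge, and N8 at the outer end with the formal negative charge. N1 carries a methylene, and that methylene carries a cyano group. The substituent therefore stands on N1, and N3 and N8 bear none. The alkene, `[CH2:4]=[CH:2]C(=O)NC`, has two carbons joined by a double bond. C4 is the bare methylene end, with two hydrogens. C2 has one hydrogen and the carbonyl carbon of an amide group, whose nitrogen carries a methyl group. The amide group therefore stands on C2, and only hydrogens stand on C4.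

Which bonds change? Two new bonds form, N1-C4 and N8-C2. The new bond N1-C4 joins the nitrogen with the cyano-bearing methylene to the bare methylene end of the alkene. The new bond N8-C2 joins the outer nitrogen of the azide to the carbon that bears the amide group. C4-C2 drops to a single bond. N1-N3 drops to a single bond. N3-N8 is drawn as a double bond on both sides of the arrow. No bond breaks as drawn.

Now walk round the product, `CNC(=O)[C@H:2]1[CH2:4][N:1](CC#N)[N:3]=[N:8]1`. C2 is joined to N8, N8 to N3 by the double bond, N3 to N1, N1 to C4, and C4 back to C2, which closes the ring. N1 keeps its methylene with the cyano group, C2 keeps its amide group and its hydrogen, and C4 keeps its two hydrogens.

Energies are electronic, at B3LYP-D3(BJ)/def2-SVP in the gas phase, counted from the complex of the two partners; how far a bond has come means the share made of its change in Wiberg bond order between the path's two ends. The barrier comes to 21.0 kcal/mol, the reaction energy to -18.2 kcal/mol. At the saddle point N1-C4 measures 2.04 Å (bond order 0.40) and N8-C2 measures 2.24 Å (bond order 0.32). On the mean the two forming bonds have come 37% of their way at the saddle point; the 434 steps of its class computed alike show a median of 35%, eight of ten between 26% and 39%: this step lies inside that span. Up to a reaction energy of -21.0 kcal/mol, their median, these steps make up the more downhill half, with saddle points at a median of 34%; the other half at 37%: in this class the bonds have come less far at the saddle points of the more downhill steps; this step is of the less downhill half. Beside two other classes computed alike, from the most downhill on, each with its median reaction energy and the median of how far the bonds have come at its saddle points: 67 steps of the kind an allylboration of an aldehyde: -36.4 kcal/mol, 38%; this step's own class, 434 steps: -21.0 kcal/mol, 35%; 34 steps of the kind a [2+2] cycloreversion of a beta-lactam to an alkene and an isocyanate: +13.8 kcal/mol, 66%. On a next step of this step's class allow for 9 points to either side of the class's median: eight of ten or more of its steps lie within that; less far the more downhill that next step is.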